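The forecaster's first thought went to this drawing, and I look at it too: `C[S@@:6](=[O:5])[C:2](C)(C)[CH2:9]C(F)F>>C[S:6][OH:5].C[C:2](C)=[CH:9]C(F)F`.

As drawn, from left to right, this step is a sulfoxide syn elimination.

I read the atoms before anything else. S6 carries a methyl group and, by a double bond as drawn, O5. C2 carries two methyl groups and S6. C9 stands next to C2 and carries H9 and the difluoromethyl group. On the right, S6 holds O5 and O5 holds the former H9. On the right, too, C2 and C9 are joined by a double bond, with the two methyl groups on C2 and the difluoromethyl group on C9. So I commit to this list of changes: H9-O5 forms, H9-C9 breaks, C2-S6 breaks, S6-O5 drops to a single bond, and C9-C2 rises to a double bond.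

Now I follow the forecaster's reasoning. The forecaster pictured one cyclic rearrangement through sulfur, oxygen, hydrogen and the two carbons. It reasoned that the fully substituted C2 would hold S6 by a long and weak bond. It expected the forming double bond to accommodate the tertiary-like character at C2. The difluoromethyl group on C9 should pull electrons away from H9 and make it somewhat more acidic, and that should ease its transfer to the basic oxygen O5. Both effects should lower the barrier below that of an unsubstituted sulfoxide. For the transition state, the forecaster reasoned that cleavage at a tertiary centre should run ahead of proton transfer. It expected C2-S6 to be stretched more than H9-C9. It concluded that the transition state would be central, balanced between reactant and product.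

Now to the calculation, one item at a time. I start at the saddle point, which has a single imaginary frequency of 1235i cm-1. I ask what moves in that mode. Of the stretching of the three forming and breaking bonds in the imaginary mode, H9-O5 makes up 50%. Of the stretching of the three forming and breaking bonds in the imaginary mode, H9-C9 makes up 49%. Of the stretching of the three forming and breaking bonds in the imaginary mode, C2-S6 makes up 0%. The optimised structure has an angle H9-C9-C2-S6 of -8° at the transition state.

Lengths are my next stop, and I take the carbon-hydrogen bond that breaks. The path opens with H9-C9 measuring 1.11 Å at the reactant end of the path, and the saddle point carries H9-C9 measuring 1.36 Å at the transition state. The forecast of 1.35 Å for H9-C9 turned out 0.01 Å too short, which counts as a hit.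

On to the bond to sulfur. The reactant has C2-S6 measuring 1.92 Å at the reactant end of the path, set against C2-S6 measuring 2.44 Å at the transition state. The forecast of 2.35 Å for C2-S6 turned out 0.09 Å too short, which counts as a hit.

Then the new bond to oxygen. The saddle point has H9-O5 measuring 1.25 Å, and the path closes with H9-O5 measuring 0.97 Å at the product end of the path.

Lengths leave one question open: how far has each bond come? Bond orders are Wiberg bond orders in the IAO basis and charges are IAO charges, at B3LYP-D3(BJ)/def2-SVP. The saddle point holds H9-O5 with a bond order of 0.44 at the transition state, H9-C9 with a bond order of 0.45 and C2-S6 with a bond order of 0.40. Beside them stands C9-C2 with a bond order of 1.29. I compare two of the breaking bonds directly: the bond order of H9-C9 at the transition state, 0.45, and that of C2-S6, 0.40, are about the same.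

I look at the two bonds to H9 as a pair. At the transition state, H9-C9 and H9-O5 are about equally far along. Along the path H9-C9 and H9-O5 change together.

Now I take the progress bond by bond. H9-O5 has made 51% of its change in bond order at the transition state. H9-C9 has made 52% of its change in bond order. C2-S6 has made 50% of its change in bond order. The three forming and breaking bonds have made 51% of their change in bond order on average. The blind forecast that the transition state would be central holds: this is a central transition state.

I check the charges atom by atom, each beside its reactant value. For sulfur, the pair is a charge of 0.99 e on S6 at the reactant end of the path and a charge of 0.61 e on S6 at the transition state. For oxygen, the pair is a charge of -0.87 e on O5 at the reactant end of the path and a charge of -0.69 e on O5 at the transition state. For the carbon that parts from sulfur, the pair is a charge of -0.06 e on C2 at the reactant end of the path and a charge of 0.08 e on C2 at the transition state.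

Energy remains, and I need its terms fixed. Unless something else is named, an energy here is an electronic energy at ωB97M-V/def2-TZVP on geometries from B3LYP-D3(BJ)/def2-SVP in the gas phase and a barrier is counted from the reactant at its lowest located minimum. For the whole step I have a reaction energy of 18.9 kcal/mol at ωB97M-V/def2-TZVP//B3LYP-D3(BJ)/def2-SVP in the gas phase, in electronic energy, between the separate, relaxed molecules of the two sides. The climb to the saddle point comes out as a 31.5 kcal/mol barrier at ωB97M-V/def2-TZVP//B3LYP-D3(BJ)/def2-SVP in the gas phase, in electronic energy, above the reactant at its lowest located minimum. The blind forecast of 27.0 kcal/mol for the barrier in electronic energy above the reactant at its lowest located minimum at ωB97M-V/def2-TZVP//B3LYP-D3(BJ)/def2-SVP in the gas phase turned out 4.5 kcal/mol too low.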